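How far along its path does the saddle point lie when this nitrile oxide adds to this aldehyde?

Let us begin at the reactant end of the path, where the two molecules stand as drawn and no bond has started to change: `C[C:3]#[N+:5][O-:7].C[C@@H](Br)[CH:8]=[O:2]>>C[C@@H](Br)[C@H:8]1[O:7][N:5]=[C:3](C)[O:2]1`. As drawn, from left to right, this step is a 1,3-dipolar cycloaddition of a nitrile oxide to a carbonyl group.

Take the left molecule, `C[C:3]#[N+:5][O-:7]`, atom by atom. Its reacting part is the run C3, N5, O7. C3 carries a methyl group and is joined to N5 by a triple bond. N5 bears a formal positive charge, O7 bears a formal negative charge, and a single bond joins those two atoms. The two ends of the run are C3 and O7, and these are the atoms that take up new bonds.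

The right molecule, `C[C@@H](Br)[CH:8]=[O:2]`, is an aldehyde. Its carbonyl carbon C8 carries one hydrogen and is double-bonded to O2. Next to C8 stands a carbon that bears a bromine atom, a methyl group and a hydrogen, and the drawing fixes its configuration. No bond to the bromine changes in this step.

Now set the product beside them: `C[C@@H](Br)[C@H:8]1[O:7][N:5]=[C:3](C)[O:2]1`. Two bonds form. C3-O2 joins the methyl-bearing carbon of the nitrile oxide to the carbonyl oxygen, and O7-C8 joins the negatively charged oxygen to the carbonyl carbon. Each end of the run thus meets the unlike atom of the carbonyl group. O2-C8 drops to a single bond. C3-N5, triple in the reactant, is drawn double in the product. N5-O7 is drawn single on both sides, and the formal charges on N5 and O7 are gone from the product. Walk round the atoms C8, O7, N5, C3, O2 and you arrive back at C8, so a ring closes. C3 keeps its methyl group. C8 keeps its hydrogen and the bromine-bearing carbon beside it, and it is now drawn with a defined configuration of its own. At the saddle point the reacting atoms C3, O2, C8, O7 and N5 form a ring of five atoms.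

Energies are electronic, at B3LYP-D3(BJ)/def2-SVP in the gas phase, counted from the complex of the two partners; how far a bond has come means the share made of its change in Wiberg bond order between the path's two ends. The barrier comes to 15.8 kcal/mol, the reaction energy to -27.4 kcal/mol. The saddle point has C3-O2 at 2.00 Å (bond order 0.29) and O7-C8 at 2.04 Å (bond order 0.35). At the saddle point the two forming bonds have come 32% of their way on the mean; its class, 72 steps computed alike, has a median of 30%, with eight of ten from 27% to 31%: this step lies at the upper edge of that span, within a point of its end. These steps split at their median reaction energy, -27.9 kcal/mol: the more downhill half has its saddle points at a median of 29%, the other half at 30%: within a point of each other: in this class the two halves do not part; this step is of the less downhill half. Over 167 classes computed alike the classes' saddle points lie at a median of 26% in the most downhill third of the classes, by their median reaction energies (-107.9 kcal/mol to -35.0 kcal/mol), of 39% in the middle third and of 51% in the third at the uphill end (-7.8 kcal/mol to +38.4 kcal/mol); this step's class, at -27.9 kcal/mol, stands in the middle third; for related steps textbooks know this direction, the more downhill the earlier the saddle point, as the Hammond postulate. Eight of ten or more of the steps of this step's class keep within 3 points of its median; allow for as much on a next step of the class. With the geometries unchanged, a better level, ωB97M-V/def2-TZVP, gives this step a reaction energy of -36.5 kcal/mol. At ωB97M-V/def2-TZVP the median reaction energy for this step's class would be about -38 kcal/mol in place of -27.9 kcal/mol.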